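`C1CC1[N+:8]#[C-:2].Cl[c:4]1[n:3][n:7][c:10](Cl)[n:5][n:9]1`

We stand at the board with two bonds to make, C2-C4 and C2-C10, and none to break outright: the step as drawn is `C1CC1[N+:8]#[C-:2].Cl[c:4]1[n:3][n:7][c:10](Cl)[n:5][n:9]1>>Cl[C@:4]12/[C:2](=[N:8]\C3CC3)[C@:10](Cl)([N:7]=[N:3]1)[N:5]=[N:9]2`. The step drawn here, read from left to right, is a [4+1] cycloaddition of an isocyanide to a 1,2,4,5-tetrazine.

Let us read the two structures slowly. In `[C-:2]#[N+:8]C1CC1`, C2 is the terminal carbon, with the formal negative charge as drawn. N8 stands next to it, with the formal positive charge, and carries the cyclopropyl ring. C2-N8 is drawn triple there. In `Cl[c:4]1[n:3][n:7][c:10](Cl)[n:5][n:9]1`, the six ring atoms run C4, N3, N7, C10, N5, N9, and each of the two carbons holds a chlorine. C4 and C10 lie opposite each other in that ring, and both must end up bonded to the one carbon C2.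

Now look at `Cl[C@]12N=N[C@](Cl)(N=N1)C2=NC1CC1`. C2 bridges C4 and C10 and is drawn with a double bond to N8. C4 now has four neighbours: chlorine, N3, N9 and C2. C10 likewise has chlorine, N5, N7 and C2. The drawing therefore asks for a good deal in the ring as well. C4-N9, C4-N3, N5-C10 and C10-N7 each drop to a single bond, while N9-N5 and N7-N3 each rise to a double bond.

That leaves us with open questions about the path, and we need our terms on the board to ask them. In what we say next, the level is B3LYP-D3(BJ)/def2-SVP in the gas phase, the energies are given in electronic energy and a barrier is counted from the complex of the two partners, unless something else is named. Likewise, the bond orders are of Wiberg's kind, in the IAO basis and the charges are IAO charges.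

Where does the transition state lie? The transition state is reached at 45% of the stretch of the path in which the bonds change. And how far have the two forming bonds come there? The two forming bonds have made 45% of their change in bond order at the transition state, on average: by that measure (under 40% early, over 60% late) it is central; where it lies on the way, in per cent of the stretch, is another measure. How high is the climb to it? It comes out as a barrier that comes to 17.9 kcal/mol above the complex of the two partners, in electronic energy at B3LYP-D3(BJ)/def2-SVP in the gas phase. Beside it stands a barrier that comes to 19.7 kcal/mol above the complex of the two partners, in electronic energy at ωB97M-V/def2-TZVP//B3LYP-D3(BJ)/def2-SVP in the gas phase.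

The path has a single stage. Let us walk along it with our eyes on C2 and its two new neighbours, C4 and C10. Close to the top of the climb, at 49% of the stretch of the path in which the bonds change, the electronic energy at B3LYP-D3(BJ)/def2-SVP in the gas phase is 17.6 kcal/mol above the complex of the two partners, with C2-C4 at 1.87 Å (bond order 0.51), C2-C10 at 2.12 Å (0.34).

We keep watching the same two contacts at C2 further down the path, where at 99% of that stretch the energy is 5.8 kcal/mol, with C2-C4 at 1.61 Å (bond order 0.78), C2-C10 at 1.65 Å (0.76). At 99% of that stretch the path is not yet at its end: the energy there lies 2.5 kcal/mol above the minimum at the product end of the path. The calculation gives a reaction energy that comes to 3.3 kcal/mol between the minima at the two ends of the path, in electronic energy at B3LYP-D3(BJ)/def2-SVP in the gas phase.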